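The forecaster could see the structures, the bonds that change, the level, the medium and what was asked; it could see no number of the calculation. The reaction as drawn is `O=[C:4]1[CH2:7][C@@:2](c2ccccc2)(c2ccc(Cl)cc2)[O:8]1>>O=[C:4]=[O:8].Clc1ccc([C:2](c2ccccc2)=[CH2:7])cc1`. As drawn, from left to right, this step is a loss of carbon dioxide from a beta-lactone ([2+2] cycloreversion to an alkene). The reactant holds a four-membered ring. Its ring atoms, in sequence, are C4, C7, C2 and O8. C4 is the carbonyl carbon and is bonded to O8, C7 is a methylene carbon, and C2 carries a phenyl group and a para-chlorophenyl group. C2 is a stereocentre as drawn, and the alkene on the right has no stereocentre. Two bonds break, C7-C4 and C2-O8. C7-C2 rises to a double bond and becomes the alkene with its methylene end, while O8-C4 rises to a double bond in carbon dioxide.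

The forecaster reasoned that positive charge at C2 should spread over both aryl rings as C2-O8 stretches. It expected the departing oxygen to keep its negative character on the carboxylate-like fragment. From these two ideas a transition state with pronounced zwitterionic character was expected. The forecaster thought that C2-O8 would be essentially broken at that point. The forecaster thought that C7-C4 would be stretched but still substantially bonded. The forecaster reasoned that C7-C4 would give way easily only once the cation at C2 and the carboxylate were both well developed. The forecaster judged that the chlorine substituent would slightly temper the help from the rings. The two aryl rings should still make this step much easier than the same step in an unsubstituted ring. From that reasoning the forecaster inferred a figure for the barrier and a length for each breaking bond. The forecaster concluded that an average over the two coordinates would put the transition state about midway between ring and products, and that its position would be central.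

The calculation can now be followed from the ring onward. The path opens with a C2-O8 distance of 1.48 Å at the reactant end of the path and a C7-C4 distance of 1.52 Å. The optimised saddle point has a C2-O8 distance of 2.30 Å at the transition state. The forecast of 2.20 Å for C2-O8 is 0.10 Å shorter than the calculated value and counts as a hit. Turning to the bond at the carbonyl carbon, the same structure has a C7-C4 distance of 1.67 Å. The forecast of 1.85 Å for C7-C4 is 0.18 Å longer than the calculated value.

The next question is how far each bond has travelled at that point. Charges are IAO charges and bond orders are Wiberg bond orders in the IAO basis, at B3LYP-D3(BJ)/def2-SVP. Of the two breaking bonds, the bond order of C7-C4 at the transition state, 0.71, is larger than that of C2-O8, 0.13. The other two ring bonds show a bond order of 1.14 for C7-C2 at the transition state and a bond order of 1.47 for O8-C4. C2-O8 has made 85% of its change in bond order, and C7-C4 has made 25% of its change in bond order. The two breaking bonds have made 55% of their change in bond order on average. The blind forecast that the transition state would be central holds: the saddle point is central. The path runs in one stage.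

Charges on the ring atoms come next. Atom O8 carries -0.37 e on O8 at the reactant end of the path, then -0.56 e on O8 at the transition state. Atom C2 carries 0.22 e on C2 at the reactant end of the path, then 0.21 e on C2 at the transition state. Atom C4 carries 0.53 e on C4 at the reactant end of the path, then 0.54 e on C4 at the transition state. Atom C7 carries -0.33 e on C7 at the reactant end of the path, then -0.36 e on C7 at the transition state.

Energies come at the end of the account. Energies are given in free energy (harmonic, 1 atm) at M06-2X/def2-TZVP//B3LYP-D3(BJ)/def2-SVP in the gas phase, unless something else is named, and a barrier is counted from the reactant at its lowest located minimum. Across the step as a whole, the calculation has a reaction energy of -26.2 kcal/mol in free energy (harmonic, 1 atm) between the separate, relaxed molecules of the two sides at M06-2X/def2-TZVP//B3LYP-D3(BJ)/def2-SVP in the gas phase. Continuum media are the next question. Going from the gas phase to a conductor-like polarizable continuum model of acetonitrile at B3LYP-D3(BJ)/def2-SVP, in electronic energy, lowers the barrier, counted from the reactant at its lowest located minimum, by 6.9 kcal/mol. Going from the gas phase to the SMD (solvation model based on density) continuum model of acetonitrile at B3LYP-D3(BJ)/def2-SVP, in electronic energy, lowers the barrier, counted from the reactant at its lowest located minimum, by 5.6 kcal/mol. Going from the gas phase to a conductor-like polarizable continuum model of toluene at B3LYP-D3(BJ)/def2-SVP, in electronic energy, lowers the barrier, counted from the reactant at its lowest located minimum, by 3.5 kcal/mol. Going from the gas phase to the SMD (solvation model based on density) continuum model of toluene at B3LYP-D3(BJ)/def2-SVP, in electronic energy, lowers the barrier, counted from the reactant at its lowest located minimum, by 2.8 kcal/mol. The final question is how high the climb from the ring stands. The barrier in free energy (harmonic, 1 atm) above the reactant at its lowest located minimum in the gas phase, always with the saddle point and the minima on both sides as optimised at B3LYP-D3(BJ)/def2-SVP, comes to 25.0 kcal/mol at B3LYP-D3(BJ)/def2-SVP, 21.0 kcal/mol at B3LYP-D3(BJ)/def2-TZVP, 30.7 kcal/mol at PBE0-D3(BJ)/def2-SVP, 34.9 kcal/mol at ωB97X-D/def2-SVP and 32.4 kcal/mol at M06-2X/def2-TZVP. The blind forecast of 28.0 kcal/mol for the barrier in free energy (harmonic, 1 atm) above the reactant at its lowest located minimum at M06-2X/def2-TZVP//B3LYP-D3(BJ)/def2-SVP in the gas phase lies 4.4 kcal/mol under the calculated value.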